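`COc1ccc(/[CH:8]=[CH:1]\[CH2:2][O:4][C:6]#[N:3])cc1>>COc1ccc([C@@H:8]([CH:1]=[CH2:2])[N:3]=[C:6]=[O:4])cc1`

`CC(C)O/[CH:8]=[CH:1]\[CH2:2][O:4][C:6]#[N:3]>>CC(C)O[C@@H:8]([CH:1]=[CH2:2])[N:3]=[C:6]=[O:4]`

As drawn, from left to right, either reaction is a [3,3]-sigmatropic rearrangement of an allylic cyanate or thiocyanate to an isocyanate or isothiocyanate.

One change separates the two structures: the group on C8, a 4-methoxyphenyl ring in the 4-methoxyphenyl member and an isopropoxy group in the isopropoxy member. The rest of the drawing is identical. In the 4-methoxyphenyl member a benzene ring carbon is bonded to C8, with the methoxy group para to that carbon. In the isopropoxy member the ether oxygen of the group is bonded to C8.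

Each reactant is an allylic cyanate. C8 is double-bonded to C1, C1 is bonded to the methylene carbon C2, and C2 holds the cyanate through O4. O4 is bonded to C6, and C6 is triple-bonded to N3.

Same bond changes in both reactions: N3-C8 forms and O4-C2 breaks. C1-C8 drops to a single bond, C2-C1 rises to a double bond, C6-O4 rises to a double bond, and N3-C6 drops to a double bond. At the transition state the reacting atoms form a ring of six atoms.

Worth remembering: the changed group sits directly on a reacting atom, C8, which gains the new bond to nitrogen. Each product is an isocyanate whose C8 carries the changed group, a hydrogen and a terminal vinyl group.

All barriers here come from one level, B3LYP-D3(BJ)/def2-SVP, in the gas phase; the two barriers have the same kind of zero: the reactant at its lowest located minimum; no structure is optimised anew for the other kind of energy: geometries and harmonic frequencies are those of B3LYP-D3(BJ)/def2-SVP; at 1.0 kcal/mol or less a gap counts as too close to call; a free energy here means 298.15 K and an ideal gas at 1 atm for every molecule.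

In electronic energy the barrier is 13.6 kcal/mol for the 4-methoxyphenyl member and 9.3 kcal/mol for the isopropoxy member; the isopropoxy member's is the lower by 4.3 kcal/mol.

In free energy the calculation gives 12.9 kcal/mol for the 4-methoxyphenyl member and 8.7 kcal/mol for the isopropoxy member: the isopropoxy member has the lower barrier, by 4.2 kcal/mol.

Between electronic energy and free energy the two barriers move by -0.7 kcal/mol (the 4-methoxyphenyl member) and -0.6 kcal/mol (the isopropoxy member): the gap (the isopropoxy member's barrier less the 4-methoxyphenyl member's) goes from -4.3 kcal/mol to -4.2 kcal/mol and so moves by 0.1 kcal/mol.

Over 209 counted pairs, made of 152 reactions of this class, the sizes of the moves have these medians: 0.6 kcal/mol for a barrier, 0.4 kcal/mol for a gap; for eight of ten gaps the move is 1.1 kcal/mol or less; of the 143 pairs whose gap is called in electronic energy, the order in free energy is the same in 127, the reverse in none and too close to call in 16; this pair is one of those counted.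

Turning to a further pair of the class, what the gap is in electronic energy serves as the estimate in free energy, and eight of ten stay within 1.1 kcal/mol of that; a single barrier moves further, though by less than twice as much: 0.6 kcal/mol in the median against 0.4 kcal/mol; none of these numbers says how accurate the harmonic treatment is.

This pair's own move of the gap, 0.1 kcal/mol, lies within the 1.1 kcal/mol that covers eight cases of ten; the pair's order holds: the isopropoxy member has the lower barrier in electronic energy and in free energy.

How often such an estimate holds was counted on some computed cases of the class; for further cases it may hold less often.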